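A: Start with the bonds. In `O=[C:2]1[O:3][CH2:6][C@@H:4]1Cl` two ring bonds have to go: C4-C2 breaks and C6-O3 breaks. The atoms that remain joined are C4 with C6 and O3 with C2.

B: And those two remaining links?

A: C4-C6 rises to a double bond, and O3-C2 rises to a double bond. The ring is four-membered: a carbonyl carbon, an oxygen, a methylene carbon and the carbon that bears chlorine. Cutting it across gives `O=C=O` and `C=CCl`.

B: One molecule in, two out. How high is the saddle point, and from where do we count?

A: A convention comes before any value: energies are given in electronic energy at ωB97M-V/def2-TZVP//B3LYP-D3(BJ)/def2-SVP in the gas phase, unless something else is named, and a barrier is counted from the reactant at its lowest located minimum.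

B: Then give me the value under that convention.

A: For the ring opening the calculation finds a 44.9 kcal/mol barrier in electronic energy above the reactant at its lowest located minimum at ωB97M-V/def2-TZVP//B3LYP-D3(BJ)/def2-SVP in the gas phase.

B: The path from the saddle point ends in a minimum of its own on the reactant side. What is the climb from that point?

A: The result is a 44.9 kcal/mol barrier in electronic energy above the minimum at the reactant end of the path at ωB97M-V/def2-TZVP//B3LYP-D3(BJ)/def2-SVP in the gas phase.

B: Now keep the geometries and change the method for the energy. What does each one return?

A: Side by side, the barrier in electronic energy above the reactant at its lowest located minimum in the gas phase, always with the saddle point and the minima on both sides as optimised at B3LYP-D3(BJ)/def2-SVP, comes to 41.3 kcal/mol at B3LYP-D3(BJ)/def2-SVP, 46.2 kcal/mol at M06-2X/def2-TZVP, 46.1 kcal/mol at PBE0-D3(BJ)/def2-SVP, 43.7 kcal/mol at PBE0-D3(BJ)/def2-TZVP and 44.9 kcal/mol at ωB97M-V/def2-TZVP.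

B: I want the shifts against the method that produced the geometries. Take the three for which a shift was worked out, one at a time.

A: To begin, going from B3LYP-D3(BJ)/def2-SVP to M06-2X/def2-TZVP//B3LYP-D3(BJ)/def2-SVP, in electronic energy in the gas phase, raises the barrier, counted from the reactant at its lowest located minimum, by 4.9 kcal/mol.

B: Next one, with the basis of the geometry kept?

A: There, going from B3LYP-D3(BJ)/def2-SVP to PBE0-D3(BJ)/def2-SVP//B3LYP-D3(BJ)/def2-SVP, in electronic energy in the gas phase, raises the barrier, counted from the reactant at its lowest located minimum, by 4.7 kcal/mol.

B: And the same functional with the other basis?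

A: In that case, going from B3LYP-D3(BJ)/def2-SVP to PBE0-D3(BJ)/def2-TZVP//B3LYP-D3(BJ)/def2-SVP, in electronic energy in the gas phase, raises the barrier, counted from the reactant at its lowest located minimum, by 2.4 kcal/mol.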